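A: In `CC(=O)N[C@@H]1C[C@@H:7]2[C:4](=O)[O:9][C@H:5]1[CH:6]=[CH:1]2>>O=[C:4]=[O:9].CC(=O)N[C@@H]1C[CH:7]=[CH:1][CH:6]=[CH:5]1` the bonds at stake are C7-C4 and C5-O9: both break, and the drawing has no new bond between atoms that were apart. C7 and C5 are the two bridgeheads, and the bridge between them, through C4 and O9, leaves as carbon dioxide.

B: And what changes in the part that stays behind?

A: C7-C1 and C6-C5 rise to double bonds, and C1-C6 drops to a single bond. In the departing molecule, O9-C4 rises to a double bond. The six-membered carbon ring stays. The step drawn here, read from left to right, is a retro-Diels-Alder loss of carbon dioxide from the bicyclic adduct of a 2-pyrone and an alkene.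

B: Where was the geometry found?

A: The saddle point and the minima on both sides were optimised at B3LYP-D3(BJ)/def2-SVP. Every other level here is a single point on those structures.

B: Then what is open? How far does the barrier differ from level to level, and which way does it go at each one? And what becomes of the reaction energy?

A: For all of this, energies are given in electronic energy at B3LYP-D3(BJ)/def2-SVP in the gas phase and a barrier is counted from the minimum at the reactant end of the path, unless something else is named. Let us take the shifts now and the barriers themselves afterwards. For the opening shift, set against B3LYP-D3(BJ)/def2-SVP, B3LYP/6-31G(d)//B3LYP-D3(BJ)/def2-SVP moves the barrier, counted from the minimum at the reactant end of the path, by 0.1 kcal/mol: the two values count as about the same; both barriers are in electronic energy in the gas phase.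

B: And the next level?

A: Set against B3LYP-D3(BJ)/def2-SVP, B3LYP-D3(BJ)/def2-TZVP//B3LYP-D3(BJ)/def2-SVP lowers the barrier, counted from the minimum at the reactant end of the path, by 2.0 kcal/mol; both barriers are in electronic energy in the gas phase.

B: The remaining one?

A: Set against B3LYP-D3(BJ)/def2-SVP, ωB97X-D/6-311+G(d,p)//B3LYP-D3(BJ)/def2-SVP raises the barrier, counted from the minimum at the reactant end of the path, by 4.6 kcal/mol; both barriers are in electronic energy in the gas phase.

B: So how high is the saddle point itself, in that same order?

A: The calculation gives a 29.1 kcal/mol barrier at B3LYP-D3(BJ)/def2-SVP in the gas phase, in electronic energy, above the minimum at the reactant end of the path. Next comes a 29.2 kcal/mol barrier at B3LYP/6-31G(d)//B3LYP-D3(BJ)/def2-SVP in the gas phase, in electronic energy, above the minimum at the reactant end of the path. After that stands a 27.1 kcal/mol barrier at B3LYP-D3(BJ)/def2-TZVP//B3LYP-D3(BJ)/def2-SVP in the gas phase, in electronic energy, above the minimum at the reactant end of the path. The list closes with a 33.7 kcal/mol barrier at ωB97X-D/6-311+G(d,p)//B3LYP-D3(BJ)/def2-SVP in the gas phase, in electronic energy, above the minimum at the reactant end of the path.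

B: Now the two ends of the path. What separates the bicyclic reactant from carbon dioxide and the ring?

A: The starting entry is a -9.8 kcal/mol reaction energy at B3LYP-D3(BJ)/def2-SVP in the gas phase, in electronic energy, between the minima at the two ends of the path. Beside it stands a -9.8 kcal/mol reaction energy at B3LYP/6-31G(d)//B3LYP-D3(BJ)/def2-SVP in the gas phase, in electronic energy, between the minima at the two ends of the path. Then comes a -14.1 kcal/mol reaction energy at B3LYP-D3(BJ)/def2-TZVP//B3LYP-D3(BJ)/def2-SVP in the gas phase, in electronic energy, between the minima at the two ends of the path. The remaining entry is a -8.9 kcal/mol reaction energy at ωB97X-D/6-311+G(d,p)//B3LYP-D3(BJ)/def2-SVP in the gas phase, in electronic energy, between the minima at the two ends of the path.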